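Let us put on the board what the forecaster could see, and what not. It could see the two drawn structures, the list of bonds that change, the level and the medium. It saw no energy, no distance and no bond order from any calculation.

The reactant is `CC1O[CH:5]1/[N+:3](N)=[C-:1]\C`. N3 carries the formal positive charge and three neighbours: the amino nitrogen, the epoxide carbon C5 and C1, to which it is drawn doubly bonded. C1 carries the formal negative charge and a methyl group. The product is `CC1O[CH:5]1/[C:1](C)=[N:3]\N`. There C5 is bonded to C1, the formal charges are gone, and N3 keeps the amino group and its double bond to C1. Between the two pictures C5-N3 breaks and C5-C1 forms. The three reacting atoms C5, N3 and C1 make a ring of three at the saddle point. The epoxide ring, with its oxygen and its methyl-bearing carbon, is drawn the same on both sides.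

Now the forecast. The forecaster reasoned that a charge-separated reactant giving a neutral product should release a great deal of energy. It thought that a shift between neighbouring atoms would have to go by a tight three-membered arrangement with poor overlap, and it expected C5 to be partly bonded to both N3 and C1 there. The forecaster argued that the oxygen on the migrating carbon should ease the shift toward the carbanionic carbon somewhat. It reasoned also that the amino group on N3 should stabilise the reactant, and that this would keep the barrier appreciable. On the geometry, the forecaster expected C5-N3 to be stretched but not far broken, and it expected the new C5-C1 contact to be still long. The forecaster judged that the bridging arrangement would force the two partial bonds to comparable development, so its guess for the transition state was central.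

Next we set the calculated saddle point beside the two drawn structures, geometry first. The calculation gives C5-N3 at 1.86 Å and C5-C1 at 2.00 Å at the transition state. For what follows, charges are IAO charges and bond orders are Wiberg bond orders in the IAO basis, at B3LYP-D3(BJ)/def2-SVP on the data set's geometries. At the saddle point the calculation gives a bond order of 0.49 for C5-N3 at the transition state and a bond order of 0.35 for C5-C1. On how much of its change each bond shows: C5-N3 stands at 50% of its change in bond order, and C5-C1 stands at 32% of its change in bond order. Over both bonds, on average the two forming and breaking bonds stand at 41% of their change in bond order. The charges on the three ring atoms come out as -0.20 e on C1, 0.13 e on C5 and -0.10 e on N3.

Now we need the energies, and a convention for them: barriers are counted from the reactant as the data set optimised it on its own; unless something else is named they are given in electronic energy, in the gas phase, at B3LYP-D3/TZVP. The RGD1 data set reports no path followed from this saddle point at a DFT level; it assigned the saddle point to this reaction with a trained classifier; the energies, at B3LYP-D3/TZVP, are the set's own, and the bond orders and charges are ours, at B3LYP-D3(BJ)/def2-SVP on the set's geometries. The data set lists this step in the opposite direction: the side told here as the reactant is the one that it lists as the product, and the barrier told here is counted from the data set's own energies of the saddle point and of that side. For the shift of C5 the calculation gives a 50.1 kcal/mol barrier in electronic energy at B3LYP-D3/TZVP in the gas phase (above the reactant as the data set optimised it on its own). Between the two sides it gives a -46.6 kcal/mol reaction energy in electronic energy at B3LYP-D3/TZVP in the gas phase (between the molecules of the two sides, each as the data set optimised it on its own). For the way back it gives a 96.6 kcal/mol reverse barrier in electronic energy at B3LYP-D3/TZVP in the gas phase (above the product as the data set optimised it on its own).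

That leaves the verdicts, item by item. On the breaking bond: the blind forecast of 1.90 Å for C5-N3 at the transition state is 0.04 Å longer than the calculated value and counts as a hit. On the forming bond: the forecast of 2.15 Å for C5-C1 is 0.15 Å longer than the calculated value and counts as a hit. On the character of the saddle point: the blind forecast that the transition state would be central holds: the transition state is central. On the height of the barrier: the blind forecast of 33.0 kcal/mol for the barrier in electronic energy at B3LYP-D3/TZVP in the gas phase (above the reactant as the data set optimised it on its own) lies 17.1 kcal/mol under the calculated value.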